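`C[CH:1]=[C:8]=O.CC(C)(C)OC[CH:4]=[O:7]>>CC(C)(C)OC[C@@H:4]1[C@H:1](C)[C:8](=O)[O:7]1`

`O=[C:8]=[CH:1]F.CC(C)(C)OC[CH:4]=[O:7]>>CC(C)(C)OC[C@H:4]1[C@@H:1](F)[C:8](=O)[O:7]1`

As drawn, from left to right, either reaction is a [2+2] cycloaddition of a ketene with a carbonyl compound to a beta-lactone.

One swap separates the two structures: the group on C1 of the ketene is methyl in the methyl member and fluoro in the fluoro member. That group sits directly on a reacting atom: C1 is one of the two ketene carbons that get a new bond. The ketene is methylketene in the methyl member and fluoroketene in the fluoro member; in each, C1 carries its group and one hydrogen and is doubly bonded to C8, and C8 is doubly bonded to its oxygen. The other molecule is the same in both members, tert-butoxyacetaldehyde: C4 is doubly bonded to O7, and C4 also carries a methylene joined through an ether oxygen to a tert-butyl group. Two bonds form in both members: C1-C4 closes between the end carbon of the ketene and the aldehyde carbon, and C8-O7 closes between the central ketene carbon and the aldehyde oxygen. C1-C8 drops to a single bond, and C4-O7 drops to a single bond. Each product is a four-membered ring holding one ring oxygen and a carbonyl carbon. Going round that ring: C1, C4, O7, C8, with the ketene's oxygen now the carbonyl oxygen on C8. C1 keeps its group and one hydrogen.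

The energies at both levels rest on the geometries optimised at B3LYP-D3(BJ)/def2-SVP; either member's barrier starts from the separated molecules; the numbers compared are electronic energies in the gas phase; which barrier is the lower is said only for gaps over 1.0 kcal/mol. At B3LYP-D3(BJ)/def2-SVP the barrier is 18.3 kcal/mol for the methyl member and 6.6 kcal/mol for the fluoro member; the gap is 11.7 kcal/mol, and the lower barrier is the fluoro member's. The methyl member comes to a barrier of 21.3 kcal/mol at B3LYP-D3(BJ)/def2-TZVP, the fluoro member to one of 10.1 kcal/mol; the fluoro member's is the lower by 11.2 kcal/mol. The change from B3LYP-D3(BJ)/def2-SVP to B3LYP-D3(BJ)/def2-TZVP moves the methyl member's barrier by +3.0 kcal/mol and the fluoro member's by +3.5 kcal/mol; the fluoro member's barrier less the methyl member's makes a gap of -11.7 kcal/mol before the change and of -11.2 kcal/mol after, a move of 0.5 kcal/mol. Across 461 counted pairs of 357 reactions in this class, the same change of level moves a barrier by 2.8 kcal/mol in the median and a pair's gap by 0.4 kcal/mol, sizes without sign; eight of ten gaps move by 0.8 kcal/mol or less; where the gap is called at B3LYP-D3(BJ)/def2-SVP, in 338 pairs, the order holds at B3LYP-D3(BJ)/def2-TZVP in 323, turns in none and is too close to call in 15; this pair is one of those counted. Turning to a further pair of the class, the gap at B3LYP-D3(BJ)/def2-TZVP is estimated as the gap at B3LYP-D3(BJ)/def2-SVP, plus or minus 0.8 kcal/mol in eight cases of ten; against a gap's 0.4 kcal/mol, a barrier's own median move is 2.8 kcal/mol: twice as much or more; these numbers are on the change of level alone, not on how true either level is. Worked on this pair: a move of 0.5 kcal/mol, within the allowance of 0.8 kcal/mol; the order of the two holds, with the fluoro member the lower at B3LYP-D3(BJ)/def2-SVP as at B3LYP-D3(BJ)/def2-TZVP.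

How often such an estimate holds was counted on some computed cases of the class; for further cases it may hold less often.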